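`COc1ccc([C:6](=O)[O:5]/[CH:4]=[CH:7]\[C:2](C)=[O:9])cc1>>COc1ccc([C:6](=O)[O:9]/[C:2](C)=[CH:7]\[CH:4]=[O:5])cc1`

`CC(=O)c1ccc([C:6](=O)[O:5]/[CH:4]=[CH:7]\[C:2](C)=[O:9])cc1>>CC(=O)c1ccc([C:6](=O)[O:9]/[C:2](C)=[CH:7]\[CH:4]=[O:5])cc1`

Each of the two reactions drawn here, read from left to right, is a 1,5-shift of an acyl group between the two oxygens of an enol ester of a 1,3-dicarbonyl compound.

In both the 4-methoxyphenyl member and the 4-acetylphenyl member, the reacting framework is the same: a chain of five atoms, O9, C2, C7, C4 and O5, with an oxygen at each end, and C6, the carbonyl carbon of an aroyl group, joined to O5. In each reactant, C2 carries a methyl group and is doubly bonded to O9, which makes a ketone. C2 is joined to C7, C7 is doubly bonded to C4, and C4 bears a hydrogen and O5, the enol oxygen of the ester. O5 and C2 stand cis across the double bond between C4 and C7. In both reactions, O9-C6 forms and O5-C6 breaks in the same step. Along the chain, C2-C7 rises to a double bond, C7-C4 drops to a single bond, C4-O5 rises to a double bond and O9-C2 drops to a single bond. Each product is again an enol ester, now with the aroyl group on O9; O9 and C4 stand cis across the new double bond, and C4 with O5 is an aldehyde. The one difference lies in the aryl group on C6, an atom that gains one bond and loses another. Within that group, the methoxy or acetyl substituent stands on the ring carbon opposite the one bonded to C6, further off from the reacting atoms.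

Which barrier is the lower is said only for gaps over 1.0 kcal/mol; the numbers compared are barriers at B3LYP-D3(BJ)/def2-SVP in the gas phase; for either member a barrier is the height above the reactant at its lowest located minimum; no structure is optimised anew for the other kind of energy: geometries and harmonic frequencies are those of B3LYP-D3(BJ)/def2-SVP; a free energy here means 298.15 K and an ideal gas at 1 atm for every molecule.

The 4-methoxyphenyl member comes to a barrier of 20.4 kcal/mol in electronic energy, the 4-acetylphenyl member to one of 18.9 kcal/mol; the 4-acetylphenyl member's is the lower by 1.5 kcal/mol.

The 4-methoxyphenyl member's barrier stands at 20.5 kcal/mol and the 4-acetylphenyl member's at 18.9 kcal/mol in free energy: the 4-acetylphenyl member has the lower barrier, by 1.6 kcal/mol.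

The 4-methoxyphenyl member's barrier moves by +0.1 kcal/mol from electronic energy to free energy, the 4-acetylphenyl member's by 0.0 kcal/mol; with its sign, as the 4-acetylphenyl member's barrier less the 4-methoxyphenyl member's, the gap reads -1.5 kcal/mol and then -1.6 kcal/mol: a move of 0.1 kcal/mol.

For the 311 pairs counted in this class, which 235 reactions make up, a gap moves by 0.4 kcal/mol in the median where a barrier moves by 0.6 kcal/mol (sizes alone), and by 0.7 kcal/mol or less in eight pairs of ten; 175 of the pairs have a gap that is called in electronic energy: in free energy the order is kept in 148 of these, turned round in none and too close to call in 27; this pair is among those counted.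

When a further pair of the class is taken up, what the gap is in electronic energy serves as the estimate in free energy, and eight of ten stay within 0.7 kcal/mol of that; the barriers themselves move somewhat further: 0.6 kcal/mol in the median against 0.4 kcal/mol, less than twice as far; the 0.7 kcal/mol comes from the spread of the gaps' moves and says nothing of the error of the harmonic treatment.

Here the gap moves by 0.1 kcal/mol, which is within the allowance of 0.7 kcal/mol; and the order stands: the lower barrier is the 4-acetylphenyl member's in electronic energy and in free energy.

How often such an estimate holds was counted on some computed cases of the class; for further cases it may hold less often.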